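Take a look at this reactant with me: `COC(=O)[C:4]1=[C:6](C(C)=O)[C@H:9]2[CH:5]=[CH:7][C@@H:8]1[CH2:2][CH2:10]2`. Where do the groups sit? C4 carries the methyl ester group, and C6, its partner in a carbon-carbon double bond, carries the acetyl group. Next to these two carbons stand the bridgeheads: C8 is bonded to C4, and C9 is bonded to C6. Each bridgehead bears one hydrogen. What links the bridgeheads? Three bridges do: the substituted pair C4 and C6, the pair C5 and C7, which hold the other double bond and one hydrogen each, and the two methylene carbons C2 and C10. Any two of these bridges make a six-membered ring, so the skeleton is bicyclic, with eight ring carbons.

Now you can read the whole step as drawn: `COC(=O)[C:4]1=[C:6](C(C)=O)[C@H:9]2[CH:5]=[CH:7][C@@H:8]1[CH2:2][CH2:10]2>>COC(=O)[c:4]1[c:6](C(C)=O)[cH:9][cH:5][cH:7][cH:8]1.[CH2:2]=[CH2:10]`. What has happened on the right of the arrow? The two methylene carbons have left as ethene, `[CH2:2]=[CH2:10]`, and the other six ring carbons now form the single ring of `COC(=O)[c:4]1[cH:8][cH:7][cH:5][cH:9][c:6]1C(C)=O`. Which six are they? Read round the ring and you meet C4, C6, C9, C5, C7 and C8. Which links have to go? C9-C10 breaks and C8-C2 breaks, in the same step, and these two are the only links between the methylene pair and the ring. No new bond joins any two atoms that were apart in the reactant. The ester and acetyl groups stay on C4 and C6 on both sides of the arrow, and every hydrogen stays on its carbon. So how high is the pass between the two sides?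

Energies are electronic, at B3LYP-D3(BJ)/def2-SVP; the barrier is counted from the minimum at the reactant end of the path; each number in a solvent rests on single points at the gas-phase geometries and is set against the gas phase; 0.5 kcal/mol or less counts as about the same. In the calculation, the loss of ethene from the bicyclic reactant has a barrier of 28.7 kcal/mol in the gas phase. Acetonitrile leaves the barrier unchanged to the tenth of a kcal/mol in the conductor-like model and raises it by 0.6 kcal/mol in SMD: the first counts as about the same as in the gas phase. Toluene leaves the barrier unchanged to the tenth of a kcal/mol in the conductor-like model and raises it by 0.8 kcal/mol in SMD: the first counts as about the same as in the gas phase. Acetonitrile and toluene leave the barrier about where the other does, 0.0 kcal/mol apart, both in the conductor-like model. The charges are IAO charges. The labelled atoms are the bridgeheads C8 and C9, the substituted carbons C4 and C6, the carbons C5 and C7 of the other double bond and the methylene carbons C2 and C10; at them C9-C10 and C8-C2 break, C2-C10 rises to a double bond, C9-C6, C9-C5, C4-C8 and C8-C7 gain double-bond character, and the drawn double bonds C6-C4 and C7-C5 become bonds of the product's six-membered ring. The labelled atoms bear about as much charge, whatever its sign, at the transition state as at the reactant end of the path. In every 100 steps computed alike whose labelled atoms bear about as much charge, signs aside, at the transition state, acetonitrile in the conductor-like model lowers the barrier in 46, raises it in 18 and leaves it about the same in 36: this step belongs to the 36 with about the same barrier; in SMD acetonitrile raises this step's barrier.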